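Which bonds change in this step, and what does it come to between its two sides?

Start with the groups on the reacting atoms as drawn, `N#Cc1ccc(C[N+:3]([B-:4](F)(F)[CH2:7][CH:9]=[CH2:5])=[CH2:1])cc1>>N#Cc1ccc(C[N:3]([B:4](F)F)[CH2:1][CH2:5][CH:9]=[CH2:7])cc1`: the benzyl group on N3 carries a cyano group at its para position, and two fluorines sit on B4.

The step drawn here, read from left to right, is a transfer of the allyl group from boron to the imine carbon within the adduct of an allylborane with an imine, over a ring of six, giving an aminoborane.

On the left stands one molecule with formal charges of opposite sign, positive on N3 and negative on B4, and a single bond between those two atoms. Its imine part is N3-C1, a double bond ending in the methylene carbon C1. Its allyl group is bound to boron through C7, runs on to C9, and ends in the methylene carbon C5, with C5-C9 drawn double. On the right stands one molecule too, the aminoborane, and it carries no formal charge on any atom. The new bond is C1-C5, which joins the imine carbon to the allyl end that had no bond to boron. C7-B4 is gone, and B4 has three bonds in place of four. C5-C9 drops to a single bond, N3-C1 drops to a single bond, and C9-C7 rises to a double bond. On the product side C1 is a methylene group between N3 and C5, and the allyl carbons form a butenyl chain on nitrogen, with C7 as its terminal methylene carbon.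

Each reaction energy is the difference between the reactant and the product, each at its lowest located minimum: what the product side has, less what the reactant side has; everything here is at B3LYP-D3(BJ)/def2-SVP in the gas phase, the geometries and harmonic frequencies too; in this class one molecule becomes another. The correction of this step is +2.1 kcal/mol: its reaction energy is -25.4 kcal/mol in electronic energy and -23.3 kcal/mol with zero-point energy. Zero-point energy is what vibrations hold even at absolute zero; as many molecules leave as entered, and what changes is how stiff the vibrations are. For the 14,077 computed steps of whatever class in which one molecule becomes another, the largest with 26 non-hydrogen atoms, the middle one of the corrections is 0.0 kcal/mol; four in five stay between -0.9 kcal/mol and +1.8 kcal/mol; where no class is known, nothing is added to the electronic reaction energy; keep a margin of 1.8 kcal/mol. Counting this class alone, 42 steps give a median correction of +1.8 kcal/mol, four in five between +1.4 kcal/mol and +2.2 kcal/mol; the step told here stands inside that range. For a further step of the class: add 1.8 kcal/mol to its electronic reaction energy to obtain the one with zero-point energy; margin 0.4 kcal/mol (how far that range reaches from its median); a margin here is on the correction alone, not on the reaction energy's own accuracy. On this step the coarser rule adds nothing: -25.4 kcal/mol against -23.3 kcal/mol computed, 2.1 kcal/mol apart, outside the coarser rule's margin of 1.8 kcal/mol. The class's rule, worked likewise: -25.4 kcal/mol plus 1.8 kcal/mol gives -23.6 kcal/mol, 0.3 kcal/mol from the computed -23.3 kcal/mol, inside the class's margin of 0.4 kcal/mol; on this step the class's rule is the closer of the two.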